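`COC(=O)c1ccc(/[N:1]=[CH:2]/[O:8][C:4](C)=O)cc1>>COC(=O)c1ccc([N:1]([CH:2]=[O:8])[C:4](C)=O)cc1`

`CC(C)/[N:1]=[CH:2]/[O:8][C:4](C)=O>>CC(C)[N:1]([C:4](C)=O)[CH:2]=[O:8]`

As drawn, from left to right, either reaction is a Mumm rearrangement.

Same core in both: an acetyl group sits on O8, O8 sits on C2, and C2 carries one hydrogen and is double-bonded to N1. C4 is the carbonyl carbon of that acetyl group. Each reactant is an open chain with no ring among its reacting atoms.

Bond changes, for the 4-(methoxycarbonyl)phenyl member and the isopropyl member alike: N1-C4 forms and O8-C4 breaks, which hands the acetyl group from oxygen to nitrogen. C2-O8 rises to a double bond, and C2-N1 drops to a single bond. C2 keeps its hydrogen.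

The one change is the group on N1. In the 4-(methoxycarbonyl)phenyl member, N1 is attached directly to a carbon of a benzene ring, and the methyl ester stands on the ring position opposite that carbon. In the isopropyl member, N1 is attached to a carbon carrying two methyl groups and a hydrogen. Either way the varied group sits right on N1, an atom that gains a bond, and next to C2.

Each product is an imide: N1 carries a formyl group, made up of C2 and O8, and the acetyl group, along with its original substituent, the ring with its ester in the 4-(methoxycarbonyl)phenyl member and the isopropyl group in the isopropyl member.

No lower barrier is named where the two lie within 1.0 kcal/mol; the numbers compared are electronic energies at B3LYP-D3(BJ)/def2-SVP; the energies in both media rest on the geometries optimised in the gas phase; for either member a barrier is the height above the reactant at its lowest located minimum. In the gas phase the calculation gives 22.3 kcal/mol for the 4-(methoxycarbonyl)phenyl member and 23.5 kcal/mol for the isopropyl member; the gap is 1.2 kcal/mol, and the lower barrier is the 4-(methoxycarbonyl)phenyl member's. The 4-(methoxycarbonyl)phenyl member's barrier stands at 21.9 kcal/mol and the isopropyl member's at 22.7 kcal/mol in a conductor-like polarizable continuum model of acetonitrile; the gap, 0.8 kcal/mol, is too close to call. With the change of medium the 4-(methoxycarbonyl)phenyl member's barrier moves by -0.4 kcal/mol and the isopropyl member's by -0.8 kcal/mol; the gap, the isopropyl member's barrier less the 4-(methoxycarbonyl)phenyl member's, goes from +1.2 kcal/mol to +0.8 kcal/mol: a move of 0.4 kcal/mol. With 141 pairs of 117 reactions of this class counted, a gap moves by 0.5 kcal/mol in the median where a barrier moves by 0.7 kcal/mol (sizes alone), and by 1.1 kcal/mol or less in eight pairs of ten; of the 74 pairs whose gap is called in the gas phase, the order in the conductor-like model of acetonitrile is the same in 55, the reverse in none and too close to call in 19; this pair is one of those counted. For a further pair of this class, carry the gap over from the gas phase to the conductor-like model of acetonitrile unchanged and allow 1.1 kcal/mol, which covers eight cases of ten; against a gap's 0.5 kcal/mol, a barrier's own median move is 0.7 kcal/mol: more, but not twice as much; what is counted is what the change of medium does to a pair's gap, not the error of the continuum model. With 0.4 kcal/mol, the move of this pair's gap lies within the allowance of 1.1 kcal/mol; the 4-(methoxycarbonyl)phenyl member has the lower barrier in the gas phase; in the conductor-like model of acetonitrile the two are too close to call.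

How often such an estimate holds was counted on some computed cases of the class; for further cases it may hold less often.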